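Notes to self on one step: `[c:9]1(-c2ccc(cc2)C(=O)Nc2nc(c3nc(cnc3n2)CC(C)C)N)[n:6][n:5][c:2]([n:10][n:11]1)C.O([CH:7]=[CH2:1])C>>[N:10]1=[N:11][C@:9]2([CH2:1][C@@H:7]([C@:2]1(C)[N:5]=[N:6]2)OC)c1ccc(cc1)C(=O)Nc1nc2ncc(CC(C)C)nc2c(n1)N`.

The forecaster pictured the ring of the substrate as the electron-poor partner and the methyl vinyl ether as the electron-rich one. The forecaster was given the structures, the changing bonds, the method and the questions, and no number. This is a cycloaddition of an alkene to a tetrazine, as far as the bicycle that still holds nitrogen.

Reading the drawing first. C9 carries the aryl group and C2 the methyl group. C1 is the methylene end of the alkene and C7 is the end with the methoxy group. The step has two new bonds, C9-C1 and C2-C7. In the product C1-C7 is a single bond, and N5-N6 and N11-N10 are double bonds.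

Now the reasoning behind the forecast. The forecaster reasoned that the oxygen lone pair would raise the frontier orbital of the alkene and would concentrate its coefficient and negative charge on C1. C1 should then be the nucleophilic end and should attack C9. The forecaster argued that the aryl group with its para amide would make C9 more electrophilic than the methyl-bearing C2. C7 was thought to take on partial oxocarbenium character, so the C2-C7 contact should stay the looser of the two. The methyl group on C2 was thought to add some drag there as well. The forecaster guessed a length for each new bond from this picture.

The barrier got its own argument. The forecaster reasoned that the low acceptor orbital of the ring and the donor alkene would give a strong charge-transfer interaction. The ring should lose only modest stabilisation. Electronic energy from separated molecules should benefit from dispersion and from having no entropy penalty. The methyl group and the two substituted ring carbons should raise the barrier a little, and the aryl group should lower it slightly. The forecaster concluded with a single figure.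

Now the calculation. The source of the coordinates and energies is the neural network potential OrbMol v2. The potential stands in for ωB97M-V/def2-TZVPD. A small network trained on similar steps at the potential's target DFT level corrected geometries and energies alike. The scale is gas-phase electronic energy, from the isolated molecules.

How high is the step? The calculation returns a barrier of 15.5 kcal/mol. The blind forecast of 10.0 kcal/mol for the barrier ended up 5.5 kcal/mol too low. Comparing the two sides of the step gives a reaction energy of -16.8 kcal/mol, between the separated, relaxed molecules of both sides. The barrier rests on one starting conformer.

On to the saddle point. Charges and Wiberg bond orders stem from GFN2-xTB. Around C9 the ring bonds show N6-C9 with a bond order of 1.19 at the saddle and C9-N11 with a bond order of 1.17. Around C2 the computed structure has C2-N5 with a bond order of 1.24 and C2-N10 with a bond order of 1.24. The nitrogen pairs carry N5-N6 with a bond order of 1.54 and N11-N10 with a bond order of 1.56. The bond of the alkene has C1-C7 with a bond order of 1.43. The new bonds carry C9-C1 with a bond order of 0.41 and C2-C7 with a bond order of 0.26.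

Next, the distances. The computed geometry shows C9-C1 at 1.99 Å at the saddle. The forecast of 2.10 Å for C9-C1 lay 0.11 Å too long. The finished bicycle has C9-C1 measuring 1.55 Å at the path's end and a C2-C7 distance of 1.56 Å at the path's end.

The other new bond remains. C2-C7 in the transition structure, 2.20 Å, is longer than C9-C1, 1.99 Å. The blind forecast of 2.40 Å for C2-C7 at the transition state lay 0.20 Å too long.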